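What could the forecaster see, and what not? It saw two drawn molecules, the list of bonds that change, and the method. It saw no energy, no distance, no bond order. I start from the same place.

I name the molecules: partner A is `O=[C:9]1CN[C:8]1=O`, which bears C8 and C9, and partner B is `[O:2]=[CH:7]O`, which bears O2 and C7. Partner A is a ring of four atoms as drawn. In it two carbonyl carbons sit side by side, C8 and C9. C8 is bonded to the ring nitrogen. C9 is bonded to the ring methylene group. Partner B is small. Its carbon C7 carries a hydroxyl group, a hydrogen and the doubly bonded oxygen O2.

Now the product, `O=[C:9]1CN[C:8](=O)[CH:7](O)[O:2]1`. It is a ring of six atoms as drawn. C7 and O2 stand between C8 and C9. So I read off the changes. C7-C8 forms. C9-O2 forms. C9-C8 breaks. C7-O2 drops to a single bond. The nitrogen and the methylene group keep their neighbours. The hydroxyl group stays on C7. The whole reaction is `O[CH:7]=[O:2].O=[C:8]1NC[C:9]1=O>>O=[C:8]1NC[C:9](=O)[O:2][CH:7]1O`.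

What did the forecaster make of this? The forecaster reasoned that a carbonyl carbon should be a poor partner for bonding to another carbonyl carbon. It reasoned that the attack of the oxygen on the ring carbon would have to carry the event. The forecaster thought that a cyclic shift of this kind should find no orbital help, so it expected a costly and distorted saddle point. Against that, the forecaster argued that opening the small ring would ease the demand. It thought that the neighbouring carbonyl groups should weaken the bond between them. It also expected the product side to pull with a favourable reaction energy. Weighing both sides, the forecaster expected a barrier that is demanding yet passable in a computed landscape.

On geometry, the forecaster judged that oxygen attack would be the easier event. It therefore expected the new carbon-carbon contact to remain long at the saddle point. It expected the breaking ring bond to be stretched beyond a normal single bond but not yet severed. The forecaster pictured bonds partly made and partly broken, and it guessed that the transition state would be central.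

Now I turn to the calculation. I begin with geometry, bond by bond. The reacting atoms C7, C8, C9 and O2 form a ring of four atoms at the saddle point. I take the new carbon-carbon bond. The optimised saddle point has C7-C8 measuring 2.25 Å at the transition state, and the same pair ends as C7-C8 measuring 1.54 Å at the product end of the path. For this distance, the blind forecast of 2.10 Å for C7-C8 at the transition state was 0.15 Å too short, which counts as a hit.

Next I take the ring bond that opens. It starts as C9-C8 measuring 1.57 Å at the reactant end of the path. At the top of the path I find C9-C8 measuring 2.07 Å at the transition state. The forecast of 2.00 Å for C9-C8 was 0.07 Å too short, which counts as a hit.

The third contact is the one from oxygen. Here the structure shows C9-O2 measuring 1.68 Å, against C9-O2 measuring 1.35 Å at the product end of the path. The mode that carries the system over the top has a single imaginary frequency of 682i cm-1.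

How high is the top? I fix the convention once: what follows is electronic energy at B3LYP-D3(BJ)/def2-SVP in the gas phase wherever nothing else is named, with each barrier counted from the separated molecules. The climb comes out as a barrier of 43.1 kcal/mol in electronic energy above the separated molecules at B3LYP-D3(BJ)/def2-SVP in the gas phase. As to the height, the blind forecast of 45.0 kcal/mol for the barrier in electronic energy above the separated molecules at B3LYP-D3(BJ)/def2-SVP in the gas phase was 1.9 kcal/mol too high, which counts as a hit.

One question is left. Where on the way from reactants to product does the saddle point stand? For that I need bond orders, and the bond orders are of Wiberg's kind, in the IAO basis and the charges are IAO charges. I go through the three bonds. C7-C8 has made 25% of its change in bond order at the transition state. C9-O2 has made 47% of its change in bond order. C9-C8 has made 60% of its change in bond order. I pool them: the three forming and breaking bonds have made 44% of their change in bond order on average. On the position of the saddle point, the blind forecast that the transition state would be central holds: the transition state is central.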